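The groups on the reacting carbons are the place to start in `NC(=O)[C:7](CCCC/[CH:6]=[CH:4]/[CH:9]=[CH2:1])=[CH2:5]>>NC(=O)[C@@:7]12CCCC[C@H:6]1[CH:4]=[CH:9][CH2:1][CH2:5]2`. As drawn, from left to right, this step is an intramolecular Diels-Alder reaction. The reactant is one open-chain amide. C7 carries the amide group and a chain of four methylene groups, and it is double-bonded to C5, a methylene end. That chain links C7 to C6, so both reacting units sit in the same molecule. C6 bears one hydrogen and is double-bonded to C4, which bears one hydrogen as well. C4 is joined by a single bond to C9, and C9, also with one hydrogen, is double-bonded to C1, another methylene end. On the product side, C1-C5 and C6-C7 are new bonds. C1-C9 drops to a single bond, as do C4-C6 and C5-C7, and C9-C4 rises to a double bond. The product has two six-membered rings that share C6-C7. One ring holds C1, C5, C7, C6, C4 and C9, with its double bond at C9-C4. The other holds C6, C7 and the four methylene groups of the chain. At the ring junction, C7 bears the amide group and C6 a hydrogen. A reaction energy is the difference between the reactant and the product, each at its lowest located minimum; the geometries come from B3LYP-D3(BJ)/def2-SVP and stay the same at both levels; electronic energies in the gas phase are used throughout. For this step the calculation gives a reaction energy of -37.3 kcal/mol at B3LYP-D3(BJ)/def2-SVP and of -31.0 kcal/mol at B3LYP-D3(BJ)/def2-TZVP: the reaction energy shifts by +6.3 kcal/mol. Over 360 counted steps of this class, the median shift is +6.1 kcal/mol and eight of ten fall between +5.0 kcal/mol and +7.9 kcal/mol; among those counted, this step lies inside that span. As to a further step of the class, add 6.1 kcal/mol to the value at B3LYP-D3(BJ)/def2-SVP, and the result estimates its reaction energy at B3LYP-D3(BJ)/def2-TZVP; the margin is 1.8 kcal/mol (how far the span above reaches from its median); the margin tells how well the one level can stand in for the other in this class, not how accurate either is. This step by the rule: -37.3 kcal/mol plus 6.1 kcal/mol comes to -31.2 kcal/mol; the value computed at B3LYP-D3(BJ)/def2-TZVP is -31.0 kcal/mol, 0.2 kcal/mol away, inside the margin. On the same geometries the more reliable ωB97M-V/def2-TZVP gives this step a reaction energy of -40.8 kcal/mol.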